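Student: How do I work through this step from the drawn structures alone?

Tutor: Begin with the reaction as drawn: `COC(=O)c1ccc([n+]([O-])c1/[NH+:9]=[C:1](/c1ccc(cc1)F)C)C.c1[nH:7][c:2](C)[cH:6]c1.c1ccccc1OP([O-])(Oc1ccccc1)=O>>C1=C[NH+:7]=[C:2]([C@@H:6]1[C@@:1]([NH:9]c1c(ccc(C)[n+]1[O-])C(OC)=O)(C)c1ccc(F)cc1)C.O(P([O-])(Oc1ccccc1)=O)c1ccccc1`. C1 carries a methyl group and a fluorophenyl ring, and it is double-bonded to N9. N9 carries a hydrogen and the positive charge, and its remaining bond goes to a ring that holds the ester group and a ring nitrogen bearing an oxygen. In the pyrrole, C6 carries a hydrogen and is bonded to C2. C2 carries a methyl group and is bonded to N7, which carries a hydrogen. The diphenyl phosphate stands unchanged on both sides.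

What happens here is an addition of an indole or pyrrole to an iminium ion, with a phosphate beside both.

Which bonds change? As drawn, C1-C6 forms and no bond breaks. N9-C1 turns into a single bond, C6-C2 becomes a single bond, and C2-N7 becomes a double bond. In the product, C6 carries its hydrogen and is bonded to C1, and the positive charge stands on N7.

How long is the new bond at the saddle point? The computation yields C1-C6 of length 2.08 Å at the saddle point and C1-C6 measuring 1.60 Å at the path's end.

How far has each of the four bonds changed at the transition state? For these numbers, the Wiberg bond orders were taken from GFN2-xTB. The optimised structure shows a C1-C6 bond order of 0.39 at the transition state and an N9-C1 bond order of 1.24. Within the pyrrole ring, it has a C6-C2 bond order of 1.23 and a C2-N7 bond order of 1.41.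

How high is the step, and where does it come out? For the energies, counting starts at the minimum at the start of the path, in gas-phase electronic energy, unless noted; at the reactant end the molecules lie together as one complex. The source of the energies and geometries is the neural network potential OrbMol v2. The computation yields a 17.5 kcal/mol barrier. For the outcome of the step, there is a reaction energy that comes to 9.0 kcal/mol from start to end of the path, the products lying together as an ion pair. The barrier belongs to one starting conformer. The potential was fitted to ωB97M-V in def2-TZVPD. To match DFT on like steps, the energy of the saddle point was raised by four tenths of a kcal/mol.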